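The reactant `C[C@H:5]1[CH:2]=[C:7](Cl)[CH2:9][O:3][C:8]1=O` is a six-membered ring with one oxygen among its ring atoms. That oxygen, O3, is bonded to the carbonyl carbon C8 and to the methylene carbon C9. On the other side of C8 stands C5, a stereocentre that carries the methyl group. C5 is bonded to C2, and C2 is double-bonded to C7, which carries the chlorine and is bonded to C9.

The step as drawn is `C[C@H:5]1[CH:2]=[C:7](Cl)[CH2:9][O:3][C:8]1=O>>C/[CH:5]=[CH:2]/[C:7](Cl)=[CH2:9].O=[C:8]=[O:3]`. As drawn, from left to right, this step is a retro-hetero-Diels-Alder loss of carbon dioxide from a 3,6-dihydro-2-pyranone to a diene. The bonds C5-C8 and C9-O3 break. C5-C2 rises to a double bond, as does C7-C9, and C2-C7 drops to a single bond. O3-C8 rises to a double bond in the carbon dioxide that leaves. The methyl group stays on C5 and the chlorine on C7, now in a diene.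

How high does the saddle point between these two ends lie above the reactant? How many numbers can one saddle point carry as its barrier, and what separates them? Where does the path end, relative to its start?

Throughout, energies are given in electronic energy at ωB97M-V/def2-TZVP//B3LYP-D3(BJ)/def2-SVP in the gas phase, unless something else is named, and a barrier is counted from the reactant at its lowest located minimum. The bare electronic energy comes first. For this saddle point, the calculation finds a 46.4 kcal/mol barrier in electronic energy above the reactant at its lowest located minimum at ωB97M-V/def2-TZVP//B3LYP-D3(BJ)/def2-SVP in the gas phase. Next comes the zero-point energy of the vibrations. With it the step carries a 43.6 kcal/mol barrier in electronic energy with zero-point energy above the reactant at its lowest located minimum at ωB97M-V/def2-TZVP//B3LYP-D3(BJ)/def2-SVP in the gas phase. Thermal terms lead on to enthalpy. The same saddle point then has a 43.7 kcal/mol barrier in enthalpy above the reactant at its lowest located minimum at ωB97M-V/def2-TZVP//B3LYP-D3(BJ)/def2-SVP in the gas phase.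

The free energy of activation is the difference in free energy between the saddle point and the reactant. Its first form treats every mode as harmonic. The step here shows a 44.6 kcal/mol barrier in free energy (harmonic, 1 atm) above the reactant at its lowest located minimum at ωB97M-V/def2-TZVP//B3LYP-D3(BJ)/def2-SVP in the gas phase. A second form changes the treatment of the low modes. In that form the step has a 43.9 kcal/mol barrier in free energy (low modes after Grimme, 1 atm) above the reactant at its lowest located minimum at ωB97M-V/def2-TZVP//B3LYP-D3(BJ)/def2-SVP in the gas phase. The last choice is the standard state, which moves from a pressure to a concentration. One result is a 44.6 kcal/mol barrier in free energy (harmonic, 1 M) above the reactant at its lowest located minimum at ωB97M-V/def2-TZVP//B3LYP-D3(BJ)/def2-SVP in the gas phase. The other is a 43.9 kcal/mol barrier in free energy (low modes after Grimme, 1 M) above the reactant at its lowest located minimum at ωB97M-V/def2-TZVP//B3LYP-D3(BJ)/def2-SVP in the gas phase.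

What remains is the end of the path, where the diene and carbon dioxide stand against the reactant. Two levels of theory report it. The step comes out with a -3.1 kcal/mol reaction energy in electronic energy between the minima at the two ends of the path at B3LYP-D3(BJ)/def2-SVP in the gas phase. The final figure is a -2.7 kcal/mol reaction energy in electronic energy between the minima at the two ends of the path at ωB97M-V/def2-TZVP//B3LYP-D3(BJ)/def2-SVP in the gas phase.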